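Start with what sits at the reacting atoms in `Fc1ccccc1[CH2:1][OH:5].C/[CH:3]=[N:2]/C>>Fc1ccccc1[CH:1]=[O:5].C[CH2:3][NH:2]C`. C1 is the carbon of the alcohol: it carries the hydroxyl oxygen O5, H1, a further hydrogen and a benzene ring with fluorine on the ring carbon next to the point of attachment. O5 carries H5. On the partner, C3 bears a methyl group and one hydrogen, and N2 bears a methyl group.

As drawn, from left to right, this step is an uncatalysed transfer of two hydrogens from an alcohol to an imine.

The left side holds ortho-fluorobenzyl alcohol, `[OH:5][CH2:1]c1ccccc1F`, and the imine `C/[CH:3]=[N:2]/C`, with its C3-N2 double bond. The right side holds ortho-fluorobenzaldehyde, `[O:5]=[CH:1]c1ccccc1F`, and the amine `C[CH2:3][NH:2]C`, whose nitrogen carries an ethyl group, a methyl group and H5. H1 passes from C1 to C3: the H1-C1 bond breaks and the H1-C3 bond forms. H5 passes from O5 to N2: the O5-H5 bond breaks and the H5-N2 bond forms. C1-O5 rises to a double bond, and C1 now carries O5, one hydrogen and the ring. C3-N2 drops to a single bond, and C3 is now the methylene carbon of the ethyl group, with the former H1 as its second hydrogen.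

The comparison is of electronic energies in the gas phase; reaction energies are differences between the separate, relaxed molecules of the two sides; the geometries come from B3LYP-D3(BJ)/def2-SVP and stay the same at both levels. This step's reaction energy is -3.8 kcal/mol at M06-2X/def2-TZVP and -4.8 kcal/mol at ωB97M-V/def2-TZVP, a shift of -1.0 kcal/mol. Within the class, over 168 counted steps, the same change of level shifts the reaction energy by -1.2 kcal/mol in the median, by -1.6 kcal/mol to -0.9 kcal/mol in eight of ten; this step, one of those counted, lies inside that span. On a further step of the class, take 1.2 kcal/mol off the value at M06-2X/def2-TZVP, and the result estimates that step's reaction energy at ωB97M-V/def2-TZVP, usually to within 0.4 kcal/mol, as far as that span reaches from the median; that margin is on the change of level alone. Worked on this step, -3.8 kcal/mol less 1.2 kcal/mol makes -5.0 kcal/mol; the calculation at ωB97M-V/def2-TZVP has -4.8 kcal/mol; the two values lie 0.2 kcal/mol apart, inside the margin.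

How often such an estimate holds was counted on some computed cases of the class; for further cases it may hold less often.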